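Start with the groups around the reacting atoms in `C[S@:8](=[O:5])[C:7](C)(C)[CH2:2]c1c(F)c(F)c(F)c(F)c1F>>C[S:8][OH:5].C[C:7](C)=[CH:2]c1c(F)c(F)c(F)c(F)c1F`. The step drawn here, read from left to right, is a sulfoxide syn elimination. What sits on S8? You find a methyl group, the oxygen O5 and the carbon C7. And on C7? Two methyl groups besides S8 and C2, which leaves C7 with no hydrogen at all. Next door, C2 is a methylene carbon: it carries H2, a second hydrogen, and a benzene ring with a fluorine on each of its five other ring carbons. Now trace the reacting atoms in your drawing: O5 on S8, S8 on C7, C7 on C2, C2 on H2, a chain of five atoms with O5 at one end and H2 at the other. Which bonds have to change to reach the right-hand side? H2 has to pass from C2 to O5: the H2-C2 bond breaks and the H2-O5 bond forms. The C7-S8 bond breaks as well, and that cuts the molecule in two. The C2-C7 bond rises to a double bond. What do you have on the right, then? One product is a small sulfur compound, in which S8 bears a methyl group and O5, now singly bonded and carrying the former H2. The other is an alkene, in which C7 bears two methyl groups and C2 bears the fluorinated ring and one hydrogen. Barriers from the reactant at its lowest located minimum, in electronic energy, in the gas phase, on geometries optimised at B3LYP-D3(BJ)/def2-SVP. Between B3LYP-D3(BJ)/def2-SVP and ωB97M-V/def2-TZVP this step's barrier moves by +12.8 kcal/mol: from 21.8 kcal/mol to 34.6 kcal/mol. Of its class 121 steps are computed alike: for them that move has a median of +12.1 kcal/mol, and eight of ten lie between +10.0 kcal/mol and +14.5 kcal/mol: this step lies inside that span. Take what B3LYP-D3(BJ)/def2-SVP gives for the barrier of a next step computed alike, add the class's median, and the result estimates the ωB97M-V/def2-TZVP barrier within an allowance of 2.4 kcal/mol: for eight of ten or more of the counted steps the allowance was enough. With nothing added this step's barriers at B3LYP-D3(BJ)/def2-SVP and at ωB97M-V/def2-TZVP lie 12.8 kcal/mol apart; the class's median added gives a sum of 33.9 kcal/mol, 0.7 kcal/mol away: within the allowance. The 121 steps counted include this step.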